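`c1coc(/[CH:2]=[CH:7]/[CH:5]=[CH2:9])c1.O=C/[CH:1]=[CH:8]/Cl`

Each member of this series is a diene that meets the same partner, `O=C/[CH:1]=[CH:8]/Cl`. On that partner C1 carries the formyl group and C8 carries the chlorine. On the diene, C9 is a methylene carbon, and C2 carries the group that varies: `[CH2:9]=[CH:5]/[CH:7]=[CH:2]/c1ccco1` has a 2-furyl group there, `C=C/C=C/OC(C)=O` an acetoxy group, `C=C/C=C/COC` a methoxymethyl group and `C=C/C=C/C` a methyl group.

What do the four share as they react? Two bonds form, C9-C1 and C2-C8, and in each member the reacting atoms make a ring of six atoms at the transition state. C1-C8 drops to a single bond, C9-C5 and C7-C2 drop to single bonds, and C5-C7 rises to a double bond. The 2-furyl member serves as the example: `c1coc(/[CH:2]=[CH:7]/[CH:5]=[CH2:9])c1.O=C/[CH:1]=[CH:8]/Cl>>O=C[C@H:1]1[CH2:9][CH:5]=[CH:7][C@H:2](c2ccco2)[C@@H:8]1Cl`.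

Where do the members part? The difference lies in the atoms attached to C2. Three members attach the group through carbon. The methyl group ends there; the methoxymethyl group puts a methylene on C2, and that methylene bears the ether oxygen; the 2-furyl group puts a ring carbon on C2, and that carbon is bonded to the ring oxygen. The acetoxy member stands apart as drawn: it puts an oxygen on C2, and that oxygen is bonded to a carbonyl carbon.

How high is the climb to the transition state? Unless something else is named, an energy here is an electronic energy at ωB97M-V/def2-TZVP on geometries from B3LYP-D3(BJ)/def2-SVP in the gas phase, and a barrier is counted from the separated molecules. Each member's transition state is the exo one; the endo paths are not compared here. The lowest barrier in electronic energy above the separated molecules at ωB97M-V/def2-TZVP//B3LYP-D3(BJ)/def2-SVP in the gas phase in the series is 16.9 kcal/mol, for the methoxymethyl member. The calculation then gives a barrier for the methyl member of 18.0 kcal/mol in electronic energy above the separated molecules at ωB97M-V/def2-TZVP//B3LYP-D3(BJ)/def2-SVP in the gas phase. For the remaining two, the barrier in electronic energy above the separated molecules at ωB97M-V/def2-TZVP//B3LYP-D3(BJ)/def2-SVP in the gas phase for the 2-furyl member, 19.2 kcal/mol, and that for the acetoxy member, 18.8 kcal/mol, are about the same. Across the four members there is a range of 2.3 kcal/mol between the lowest and the highest value of the barrier in electronic energy above the separated molecules at ωB97M-V/def2-TZVP//B3LYP-D3(BJ)/def2-SVP in the gas phase in the series.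

The varied group sits on C2, and C2-C8 is one of the two new bonds. How long is that bond at the transition state? The optimised structures have C2-C8 at 2.18 Å at the transition state of the 2-furyl member and C2-C8 at 2.16 Å at the transition state of the acetoxy member. The remaining two have C2-C8 at 2.08 Å at the transition state of the methoxymethyl member and C2-C8 at 2.11 Å at the transition state of the methyl member. Does the C2-C8 distance go along with the barrier here?

Among the four members, in every pair that differs in both, the lower barrier in electronic energy above the separated molecules at ωB97M-V/def2-TZVP//B3LYP-D3(BJ)/def2-SVP in the gas phase goes with the shorter C2-C8 distance at the transition state; in one further pair the barrier differs though that distance does not.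

The next quantity is the reaction energy. In rising order of the reaction energy in electronic energy between the separate, relaxed molecules of the two sides at ωB97M-V/def2-TZVP//B3LYP-D3(BJ)/def2-SVP in the gas phase: the methoxymethyl member, -46.7 kcal/mol; the methyl member, -45.3 kcal/mol, and the acetoxy member, -45.2 kcal/mol, about the same; the 2-furyl member, -41.5 kcal/mol. Does the reaction energy go along with the barrier here?

Among the four members, in every pair that differs in both, the lower barrier in electronic energy above the separated molecules at ωB97M-V/def2-TZVP//B3LYP-D3(BJ)/def2-SVP in the gas phase goes with the lower reaction energy between the separate, relaxed molecules of the two sides.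

The charge on C2 comes next. Charges are IAO charges and bond orders are Wiberg bond orders in the IAO basis, at B3LYP-D3(BJ)/def2-SVP. In rising order of the charge on C2 at the transition state: the 2-furyl member, -0.12 e, and the methoxymethyl member, -0.11 e, about the same; the methyl member, -0.08 e; the acetoxy member, 0.07 e. Does the charge on C2 go along with the barrier here?

Among the four members, in two of the three pairs that differ in both, the lower barrier in electronic energy above the separated molecules at ωB97M-V/def2-TZVP//B3LYP-D3(BJ)/def2-SVP in the gas phase goes with the more negative charge on C2 at the transition state, in the other one with the more positive: the two do not go one way together; in one further pair the barrier differs though that charge does not.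

How far along the path does the transition state stand? The transition state is early in all four members. Of the two new bonds, which has come further in the methoxymethyl member? C9-C1 stands at 28% of its change in bond order at the transition state of the methoxymethyl member, and C2-C8 stands at 44% of its change in bond order. In plain comparison, at the transition state of the methoxymethyl member, C9-C1 is less advanced than C2-C8.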